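`FC(F)(F)[C:3]#[N+:7][O-:4].C/[CH:9]=[CH:5]\CO>>C[C@H:9]1[O:4][N:7]=[C:3](C(F)(F)F)[C@H:5]1CO`

`FC(F)(F)[C:3]#[N+:7][O-:4].CC/[CH:5]=[CH:9]\C>>CC[C@@H:5]1[C:3](C(F)(F)F)=[N:7][O:4][C@@H:9]1C`

One class holds both reactions shown: taken from left to right as drawn, either one is a 1,3-dipolar cycloaddition of a nitrile oxide to an alkene.

The single change between the two structures is the group on C5: a hydroxymethyl group in the hydroxymethyl member, an ethyl group in the ethyl member. On the left-hand side of each reaction stand two molecules: the nitrile oxide, which carries a trifluoromethyl group on C3, and an open-chain alkene whose double bond joins C5 to C9, with a methyl group on C9. On the right-hand side stands one molecule, built on a five-membered ring of C3, C5, C9, O4 and N7. Two bonds are new in both reactions: C3-C5 and O4-C9. No bond is lost as drawn. C5-C9 drops to a single bond, and C3-N7, triple on the left-hand side, is double on the right-hand side. The formal charges on N7 and O4 are gone from the right-hand side. The changed group stands on C5 on both sides, an atom whose bonds change: on the left-hand side at one end of the alkene double bond, on the right-hand side on the ring carbon bonded to C3 and C9.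

The structures of reactants and products were optimised once, at B3LYP-D3(BJ)/def2-SVP, and both levels use them; right-hand side less left-hand side, taken between the separate, relaxed molecules of the two sides: that is either member's reaction energy; the four reaction energies are electronic energies, computed for the gas phase; two reaction energies within 1.0 kcal/mol of each other are too close to call; otherwise the more negative one is named as the lower.

For the reaction energy at B3LYP/def2-SVP the calculation returns -45.6 kcal/mol for the hydroxymethyl member and -43.5 kcal/mol for the ethyl member; the difference comes to 2.1 kcal/mol, and the lower value belongs to the hydroxymethyl member.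

At B3LYP-D3(BJ)/def2-SVP the reaction energy of the hydroxymethyl member is -52.4 kcal/mol and that of the ethyl member -51.0 kcal/mol; the hydroxymethyl member's reaction energy is the lower of the two, by 1.4 kcal/mol.

On paper, the ethyl member's reaction forwards and the hydroxymethyl member's backwards add up to an exchange, whose energy is the ethyl member's reaction energy less the hydroxymethyl member's.

Between B3LYP/def2-SVP and B3LYP-D3(BJ)/def2-SVP the shifts in reaction energy are -6.8 kcal/mol for the hydroxymethyl member, -7.5 kcal/mol for the ethyl member; that takes the difference from +2.1 kcal/mol to +1.4 kcal/mol: a change of 0.7 kcal/mol.

From 961 reactions of this class 865 pairs were formed and counted: 0.6 kcal/mol is the median size of a difference's change, 7.4 kcal/mol that of a reaction energy's shift; in eight pairs out of ten the change is 1.3 kcal/mol or less; a lower member is named at B3LYP/def2-SVP in 597 pairs; at B3LYP-D3(BJ)/def2-SVP that member stays lower in 528, gives way in 8, and the call is too close in 61; that count includes this pair.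

For a pair of the class that was not counted, the difference at B3LYP/def2-SVP serves as the estimate at B3LYP-D3(BJ)/def2-SVP, to within 1.3 kcal/mol eight times out of ten; in 528 of the 597 ranked pairs the lower member stays the same; the 0.6 kcal/mol of a difference compares with 7.4 kcal/mol for a reaction energy on its own: at least double; the accuracy of either level is not what these counts test.

The rule, applied to this pair, misses by 0.7 kcal/mol, within the 1.3 kcal/mol allowed; and the hydroxymethyl member keeps the lower reaction energy from B3LYP/def2-SVP to B3LYP-D3(BJ)/def2-SVP.

How often such an estimate holds was counted on some computed cases of the class; for further cases it may hold less often.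

The reaction energies are better taken from ωB97M-V/def2-TZVP, which on the same geometries gives -60.2 kcal/mol for the hydroxymethyl member and -58.3 kcal/mol for the ethyl member.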